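The question is what happens in the step `[CH:7]#[N+:3][CH2-:4].COc1ccccc1[C:5]#[C:9]C>>COc1ccccc1[C:5]1=[C:9](C)[CH:7]=[N:3][CH2:4]1`, what shift its barrier shows, and what margin a further step of its class needs.

In `C[C:9]#[C:5]c1ccccc1OC`, C5 carries an aryl ring with a methoxy group on the ring carbon next to the point of attachment, and C9 carries a methyl group. In `[CH:7]#[N+:3][CH2-:4]`, C7 carries one hydrogen and is triply bonded to N3, the atom with the formal positive charge; C4, with the formal negative charge, is a methylene end on N3.

The step drawn here, read from left to right, is a 1,3-dipolar cycloaddition of a nitrile ylide to an alkyne.

Two bonds form: C7-C9 joins the hydrogen-bearing end of the ylide to the methyl-bearing carbon of the alkyne, and C4-C5 joins the methylene end to the aryl-bearing carbon. C5, C9, C7, N3 and C4 make up a five-membered ring in `COc1ccccc1[C:5]1=[C:9](C)[CH:7]=[N:3][CH2:4]1`. C9-C5, a triple bond in the alkyne, is a double bond in this ring, and the carbon-nitrogen triple bond of the ylide is drawn there as a double bond. The formal charges of the ylide are absent from the drawn product.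

The geometries are those optimised in the gas phase, and a solvent model enters by single-point energies on them; one level serves throughout, B3LYP-D3(BJ)/def2-SVP, and the energies are electronic; a barrier is counted from the separated molecules.

In the gas phase this step's barrier is 7.4 kcal/mol; in a conductor-like polarizable continuum model of acetonitrile it is 10.3 kcal/mol: the change of medium shifts the barrier by +2.9 kcal/mol.

Among the steps counted for the class, 305 in all, the shift of the barrier has +1.8 kcal/mol as its median and +1.1 kcal/mol to +2.6 kcal/mol as the span of eight in ten; this step is one of the counted; it lies above that span.

Turning to a further step of this class, its barrier in the gas phase plus 1.8 kcal/mol stands for the one in the conductor-like model of acetonitrile; the margin on that is 0.8 kcal/mol, the span's greatest distance from the median; the margin tells how well the one medium's barrier can stand in for the other's, nothing on the continuum model's accuracy.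

Worked through for this step, 7.4 kcal/mol plus 1.8 kcal/mol equals 9.2 kcal/mol; computed in the conductor-like model of acetonitrile, the barrier is 10.3 kcal/mol; the two lie 1.1 kcal/mol apart, outside the margin; had nothing been added, 2.9 kcal/mol would lie between the two.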